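`C[CH2:8][OH:6].COC(C[C:2](C)=[O:1])OC>>C[CH:8]=[O:6].COC(C[C@H:2](C)[OH:1])OC`

`C[CH2:8][OH:6].COC(=O)OC[C:2](C)=[O:1]>>C[CH:8]=[O:6].COC(=O)OC[C@H:2](C)[OH:1]`

The two reactions drawn here belong to one class: read from left to right, each is an uncatalysed transfer of two hydrogens from an alcohol to a carbonyl group.

Note to self: the alcohol is the same in both, ethanol, and the other molecule is a methyl ketone in both, with C2 as its carbonyl carbon and O1 as its carbonyl oxygen. On ethanol, the two hydrogens in play are H8 on C8 and H6 on O6. Two bonds form, H8-C2 and H6-O1, and two break, H8-C8 and O6-H6. C8-O6 rises to a double bond and C2-O1 drops to a single bond. Ethanol ends up as acetaldehyde, and the ketone ends up as a secondary alcohol, with the former H8 on C2 and the former H6 on O1.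

C2 carries a methyl group and a methylene group, and the one change is the group on that methylene. In the dimethoxymethyl member, the methylene is bonded to a carbon bearing two methoxy groups. In the methoxycarbonyloxy member, it is bonded to an oxygen, and that oxygen leads to a carbonyl carbon with a methoxy group on it. Either way the group sits off the reacting atoms: the methylene is next to C2, and the group's attached atom is two bonds from C2. No bond inside the group forms or breaks.

Each structure is the one optimised at B3LYP-D3(BJ)/def2-SVP, whatever the level of its energy; no lower barrier is named where the two lie within 1.0 kcal/mol; the kind of energy and the medium stay the same throughout: electronic energy, in the gas phase; the zero of both barriers is the separated molecules.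

At B3LYP-D3(BJ)/def2-SVP the calculation gives 21.6 kcal/mol for the dimethoxymethyl member and 20.1 kcal/mol for the methoxycarbonyloxy member; the methoxycarbonyloxy member's is the lower by 1.5 kcal/mol.

The dimethoxymethyl member comes to a barrier of 26.8 kcal/mol at B3LYP-D3(BJ)/def2-TZVP, the methoxycarbonyloxy member to one of 25.2 kcal/mol: the methoxycarbonyloxy member has the lower one, by 1.6 kcal/mol.

The change from B3LYP-D3(BJ)/def2-SVP to B3LYP-D3(BJ)/def2-TZVP moves the dimethoxymethyl member's barrier by +5.2 kcal/mol and the methoxycarbonyloxy member's by +5.1 kcal/mol; taken as the methoxycarbonyloxy member's barrier less the dimethoxymethyl member's, the gap is -1.5 kcal/mol at B3LYP-D3(BJ)/def2-SVP and -1.6 kcal/mol at B3LYP-D3(BJ)/def2-TZVP, a move of 0.1 kcal/mol.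

Across 250 counted pairs of 226 reactions in this class, a barrier's move has a median size of 5.5 kcal/mol, a gap's move one of 0.4 kcal/mol, and eight of ten gaps move by no more than 0.8 kcal/mol; of the 136 pairs whose gap is called at B3LYP-D3(BJ)/def2-SVP, the order is kept at B3LYP-D3(BJ)/def2-TZVP by 104, turned round by none and too close to call for 32; this pair is one of those counted.

When a further pair of the class is taken up, the gap at B3LYP-D3(BJ)/def2-SVP carries over to B3LYP-D3(BJ)/def2-TZVP as it is, within 0.8 kcal/mol in eight cases of ten; against a gap's 0.4 kcal/mol, a barrier's own median move is 5.5 kcal/mol: twice as much or more; how true either level is lies outside these numbers.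

This pair's own move of the gap, 0.1 kcal/mol, lies within the 0.8 kcal/mol of eight in ten; the pair's order holds: the methoxycarbonyloxy member has the lower barrier at B3LYP-D3(BJ)/def2-SVP and at B3LYP-D3(BJ)/def2-TZVP.

How often such an estimate holds was counted on some computed cases of the class; for further cases it may hold less often.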